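For the reaction `Cl/[CH:6]=[CH:1]/[CH:4]=[CH2:3].O=C[C:5](Cl)=[CH2:8]>>O=C[C@:5]1(Cl)[C@H:6](Cl)[CH:1]=[CH:4][CH2:3][CH2:8]1`, how high is the barrier, how long are the two forming bonds at the transition state, and where on the path does that transition state lie?

The forecaster saw the structures, the bonds that change, the level, the medium and the question, and it saw no number of the calculation. As drawn, from left to right, this step is a Diels-Alder reaction. Partner A is `[CH2:3]=[CH:4]/[CH:1]=[CH:6]/Cl`, which bears C1, C3, C4 and C6, and partner B is `[CH2:8]=[C:5](Cl)C=O`, which bears C5 and C8.

The drawing settles which bonds are involved. Two bonds form: C3-C8 joins the two methylene ends, and C6-C5 joins the carbon that bears one chlorine to the carbon that bears the other chlorine and the formyl group. C4-C1 rises to a double bond. C3-C4, C1-C6 and C8-C5 each drops to a single bond. The product holds a six-membered carbon ring.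

The forecaster reasoned that the formyl group and the chlorine on C5 would make partner B strongly electron-poor. The forecaster judged that C3 would be the most nucleophilic carbon of partner A. It expected C3-C8 to form earlier and to be the shorter bond at the transition state. It expected C6-C5 to lag and to stay long because that bond would join two substituted carbons. It reasoned that C5 would stabilise developing charge through the carbonyl, which should also hold that bond back. The forecaster expected the two substituents on C5 to keep the barrier down, while the chlorines on C6 and C5 should push it up somewhat. It expected an early transition state, because the forming bonds should be long and rehybridisation should have gone little way.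

Now the calculation, beginning with the geometry. The saddle point is endo, with the formyl group s-cis to the C8-C5 double bond, and the reacting atoms form a ring of six atoms. The path has a single stage. The optimised saddle point places C3-C8 at 1.99 Å at the transition state; the forecast of 2.10 Å for C3-C8 turned out 0.11 Å too long, which counts as a hit. The second new bond stands with C6-C5 at 2.77 Å; the forecast of 2.50 Å for C6-C5 turned out 0.27 Å too short. The product has C3-C8 at 1.54 Å at the product end of the path and C6-C5 at 1.55 Å.

The height of the climb comes next. Energies are given in electronic energy at ωB97M-V/def2-TZVP//B3LYP-D3(BJ)/def2-SVP in the gas phase and a barrier is counted from the separated molecules, unless something else is named. With the saddle point and the minima on both sides kept as optimised at B3LYP-D3(BJ)/def2-SVP, the barrier in electronic energy above the separated molecules in the gas phase comes to 6.7 kcal/mol at B3LYP-D3(BJ)/def2-SVP, 7.2 kcal/mol at B3LYP-D3(BJ)/6-31G(d), 10.9 kcal/mol at M06-2X/6-31G(d), 15.3 kcal/mol at ωB97X-D/def2-TZVP and 15.1 kcal/mol at ωB97M-V/def2-TZVP. The blind forecast of 17.0 kcal/mol for the barrier in electronic energy above the separated molecules at ωB97M-V/def2-TZVP//B3LYP-D3(BJ)/def2-SVP in the gas phase turned out 1.9 kcal/mol too high, which counts as a hit.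

The two partners each pay a price at the saddle point. Reaching that shape takes 15.0 kcal/mol of electronic energy to distort partner A into its transition-state shape at B3LYP-D3(BJ)/def2-SVP in the gas phase. The other partner needs 9.8 kcal/mol of electronic energy to distort partner B into its transition-state shape at B3LYP-D3(BJ)/def2-SVP in the gas phase. Set against these stands an electronic interaction energy of -18.2 kcal/mol between the two distorted partners at the transition state at B3LYP-D3(BJ)/def2-SVP in the gas phase. One further check concerns the medium: going from the gas phase to the SMD (solvation model based on density) continuum model of acetonitrile at B3LYP-D3(BJ)/def2-SVP, in electronic energy, lowers the barrier, counted from the separated molecules, by 1.4 kcal/mol. For the second solvent, going from the gas phase to the SMD (solvation model based on density) continuum model of toluene at B3LYP-D3(BJ)/def2-SVP, in electronic energy, moves the barrier, counted from the separated molecules, by 0.6 kcal/mol: the two values count as about the same. The step as a whole comes with a reaction energy that comes to -48.1 kcal/mol between the separate, relaxed molecules of the two sides, in electronic energy at ωB97M-V/def2-TZVP//B3LYP-D3(BJ)/def2-SVP in the gas phase.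

How far have the bonds come at the saddle point? The bond orders are of Wiberg's kind, in the IAO basis and the charges are IAO charges, at B3LYP-D3(BJ)/def2-SVP. The new bonds stand with a C3-C8 bond order of 0.50 at the transition state and a C6-C5 bond order of 0.15. The carbon chain of partner A carries a C4-C1 bond order of 1.33, a C3-C4 bond order of 1.42 and a C1-C6 bond order of 1.57. Partner B carries a C8-C5 bond order of 1.40. Between the partners, partner A has given up 0.15 e of charge at the transition state, and partner B has taken up 0.15 e of charge at the transition state. For the first new bond, C3-C8 has covered 49% of the way to its product bond order at the transition state. For the second, C6-C5 has covered 15% of the way to its product bond order. The two forming bonds have made 32% of their change in bond order on average. The blind forecast that the transition state would be early holds: this is an early transition state.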